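Notes to self on this step: `c1(Cl)cc(Cl)cc2N[CH:3]N(S(=O)(c21)=O)c1ccccc1.COC(=O)[CH:9]=[CH2:5]>>[C@H:3]1(Nc2cc(Cl)cc(Cl)c2S(N1c1ccccc1)(=O)=O)[CH2:5][CH:9]C(=O)OC`. C3 sits in the ring of the substrate, flanked by two nitrogens: one carries a hydrogen and the chlorinated benzene ring, the other carries the phenyl group and the sulfonyl sulfur. C3 itself has one hydrogen and is drawn with an unpaired electron. In the methyl acrylate, C5 is the methylene end of the alkene and C9 carries the ester group. What happens here is an addition of a carbon radical to an alkene bearing an acceptor group. One bond forms, C3-C5, and C5-C9 falls to a single bond. In the product the unpaired electron sits on C9, next to the ester group.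

Now the transition state: how close are C3 and C5 there, and how long is C5-C9? The computed structure has C3-C5 of length 2.18 Å at the transition state, with C5-C9 of length 1.37 Å in the transition structure. For comparison on the alkene bond, take C5-C9 measuring 1.32 Å in the path's first minimum, against C5-C9 measuring 1.48 Å at the end of the path. The other reference is C3-C5 measuring 1.54 Å at the path's end.

How high does the barrier lie, and how do the two sides of the step compare? For the energies, the scale is gas-phase free energy (1 atm, 298 K, low modes treated after Grimme), from the complex of the two partners. A neural network potential named OrbMol v2 gave energies and geometries. For this step the computation finds a 9.6 kcal/mol barrier. Comparing the two sides, the step comes out with a -14.8 kcal/mol reaction energy from one end of the path to the other. One arrangement and conformer of the partners was followed, and a lower one may exist. The potential imitates ωB97M-V in def2-TZVPD.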